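What has to happen to the bonds in `O=[c:1]1[o:3][c:8](-c2ccccc2)[n:4][n:7]1C(F)(F)F>>O=[C:1]=[O:3].FC(F)(F)[N-:7][N+:4]#[C:8]c1ccccc1`, and how high is the barrier for it?

Two bonds have to break and none has to form: C8-O3 and N7-C1. Read the reactant as drawn. It is a five-membered ring, and going round it you meet C1, O3, C8, N4 and N7, then C1 again. C1 carries an oxygen outside the ring as a carbonyl group, C8 carries the phenyl group, N7 carries the trifluoromethyl group, and N4 carries no substituent. Of the five ring bonds, two are cut and three survive: C8-N4, C1-O3 and the nitrogen-nitrogen bond. Cut C8-O3 and N7-C1 and the ring falls into two fragments. One fragment holds C1, O3 and the carbonyl oxygen. With N7 gone, C1 keeps its two oxygens, and C1-O3 rises to a double bond, so both oxygens are drawn double-bonded to C1 in carbon dioxide. The other fragment is an open chain: the trifluoromethyl group on N7, then N4, then C8 with its phenyl group. C8 has lost O3, and the product draws C8-N4 as a triple bond. The formal charges stand on the two nitrogens, positive on N4 and negative on N7, so this fragment is neutral as a whole. The reactant carries no formal charges. All of this happens in the same step: the path runs from the ring over one saddle point to the two fragments. So the question is how high that saddle point stands.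

No structure was relaxed in a solvent: each number there rests on single points at the gas-phase geometries and is set against the gas phase; energies are electronic, at B3LYP-D3(BJ)/def2-SVP, the barrier counted from the minimum at the reactant end of the path; 0.5 kcal/mol or less counts as about the same. The calculation gives a barrier of 49.6 kcal/mol in the gas phase for this loss of carbon dioxide. Acetonitrile lowers the barrier by 3.3 kcal/mol in the conductor-like model and lowers it by 3.1 kcal/mol in SMD. Toluene lowers the barrier by 1.7 kcal/mol in the conductor-like model and lowers it by 1.6 kcal/mol in SMD. Of the two solvents in the conductor-like model, acetonitrile gives the lower barrier, by 1.6 kcal/mol. By charge is meant the IAO charge. The labelled atoms are C1, O3, C8, N4 and N7 as drawn: C8-O3 and N7-C1 break at them, and C8-N4 and C1-O3 gain bond order. The labelled atoms bear about as much charge, whatever its sign, at the transition state as at the reactant end of the path. In every 100 steps computed alike whose labelled atoms bear about as much charge, signs aside, at the transition state, acetonitrile in the conductor-like model lowers the barrier in 46, raises it in 18 and leaves it about the same in 36: this step belongs to the 46 with the lower barrier; in SMD acetonitrile lowers this step's barrier.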